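`Br[c:9]1nc[cH:6][n:2][n:8]1.Clc1ccccc1C[C:3]#[CH:4]`

Two new carbon-carbon bonds, C9-C4 and C6-C3, have to be made and two ring bonds, C9-N8 and N2-C6, have to be broken in the step `Br[c:9]1nc[cH:6][n:2][n:8]1.Clc1ccccc1C[C:3]#[CH:4]>>Clc1ccccc1C[c:3]1[cH:6]cn[c:9](Br)[cH:4]1.[N:2]#[N:8]`. The ring of `Br[c:9]1nc[cH:6][n:2][n:8]1` is six-membered and holds three nitrogen atoms. In that ring N2 and N8 are neighbours, C9 is bonded to N8 and carries the bromine, and C6 is bonded to N2 and carries a hydrogen. The alkyne `[CH:4]#[C:3]Cc1ccccc1Cl` has a terminal triple bond: C4 bears the hydrogen, and C3 bears the methylene group that links it to the chlorophenyl ring. The chlorine stands on the ring carbon next to the one that holds this methylene group. Read from the drawing, C4 ends up bonded to C9, and C3 ends up bonded to C6. The ring of `Clc1ccccc1C[c:3]1[cH:6]cn[c:9](Br)[cH:4]1` contains C3, C4, C6 and C9 and keeps the bromine on C9, while N2 and N8 appear as `N#N`.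

The step drawn here, read from left to right, is a Diels-Alder reaction of a triazine or pyridazine with an alkyne in which dinitrogen leaves in the same kinetic step. From the saddle point the path followed at this level leads down to the aromatic ring and dinitrogen and passes the bicyclic adduct's geometry without stopping at a minimum.

Two conventions apply to what comes next. Unless something else is named, an energy here is an electronic energy at B3LYP-D3(BJ)/def2-SVP in the gas phase and a barrier is counted from the complex of the two partners. By bond order is meant the Wiberg bond order in the IAO basis, by charge the IAO charge.

Where does the transition state lie? The transition state lies at 15% of the stretch of the path in which the bonds change. The atoms to look at are C9 and C6, and with them C9-C4, C6-C3, C9-N8 and N2-C6. Once 15% of the stretch of the path in which the bonds change lies behind, the electronic energy at B3LYP-D3(BJ)/def2-SVP in the gas phase has come to 29.3 kcal/mol above the complex of the two partners; C9-C4 measures 2.13 Å (bond order 0.37), C6-C3 measures 2.17 Å (0.34), C9-N8 measures 1.39 Å (1.20), N2-C6 measures 1.38 Å (1.26). How high is this saddle point? Computed, the climb comes out as a 29.3 kcal/mol barrier at B3LYP-D3(BJ)/def2-SVP in the gas phase, in electronic energy, above the complex of the two partners. Beside it stands a 30.3 kcal/mol barrier at ωB97M-V/def2-TZVP//B3LYP-D3(BJ)/def2-SVP in the gas phase, in electronic energy, above the complex of the two partners. How far have the four bonds come at this saddle point? The four forming and breaking bonds have made 21% of their change in bond order at the transition state, on average: by that measure (under 40% early, over 60% late) it is early; where it lies on the way, in per cent of the stretch, is another measure. Which of the two new bonds has come further there? C9-C4 and C6-C3 are about equally far along at the transition state. And how do C9-N8 and N2-C6 compare at the same saddle point? C9-N8 and N2-C6 are about equally far along at the transition state.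

Do the bonds change together or one after the other along the path? Along the path C9-C4 and C6-C3 change together. At C9 and at C6 the new bond and the ring bond can then be compared. Along the path C9-N8 lags behind C9-C4, and along the path N2-C6 lags behind C6-C3. At what point of the stretch is each bond halfway? C9-C4 is half changed at 25% of the stretch of the path in which the bonds change, and C9-N8 is half changed at 68% of that stretch. For the other pair of bonds at C6, C6-C3 is half changed at 27% of that stretch, and N2-C6 is half changed at 70% of that stretch. The path runs in two stages through a single transition state, with no minimum between them.

The bonds to look at now are C9-N8 and N2-C6, with C9-C4 and C6-C3 beside them. Once 51% of the stretch of the path in which the bonds change lies behind, the electronic energy at B3LYP-D3(BJ)/def2-SVP in the gas phase has come to 17.5 kcal/mol below the complex of the two partners; C9-C4 measures 1.51 Å (bond order 1.01), C6-C3 measures 1.51 Å (0.99), C9-N8 measures 1.60 Å (0.81), N2-C6 measures 1.56 Å (0.86). The path goes on beyond the point at 51% of that stretch: the energy there is still 77.1 kcal/mol above the minimum at the product end of the path. The calculation gives the step a -94.6 kcal/mol reaction energy at B3LYP-D3(BJ)/def2-SVP in the gas phase, in electronic energy, between the minima at the two ends of the path.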